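`C[C:4]#[N+:1][CH2-:8].CC[C:7]#[CH:2]>>CC[C:7]1=[CH:2][CH2:8][N:1]=[C:4]1C`

`C[C:4]#[N+:1][CH2-:8].Fc1ccc([C:7]#[CH:2])cc1>>C[C:4]1=[N:1][CH2:8][CH:2]=[C:7]1c1ccc(F)cc1`

The two reactions drawn here belong to one class: read from left to right, each is a 1,3-dipolar cycloaddition of a nitrile ylide to an alkyne.

The ethyl member and the 4-fluorophenyl member differ in a single group, the one on C7 of the alkyne: an ethyl group in the ethyl member, a 4-fluorophenyl group in the 4-fluorophenyl member. In that group the fluorine atom stands on the benzene ring, at the position opposite the ring carbon bonded to C7. Each alkyne is terminal: C7 and C2 share a triple bond, and C2 carries a hydrogen atom. The nitrile ylide is the same molecule in both members. Its C4 carries a methyl group and a triple bond to N1, which bears the positive formal charge; C8, a methylene carbon bonded to N1, bears the negative formal charge. Two new bonds form, C4-C7 and C8-C2, and no bond breaks as drawn. C7-C2, a triple bond in the alkyne, stands as a double bond in the product. The varied group sits directly on C7, an atom of the new bond C4-C7. Each product is a neutral five-membered ring of C4, C7, C2, C8 and N1, with a carbon-nitrogen double bond in the ring. In it C4 keeps its methyl group, C7 carries the varied group, and C8 is a methylene carbon.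

A gap is called only where it is larger than 1.0 kcal/mol; one set of geometries, from B3LYP-D3(BJ)/def2-SVP, serves both levels; a barrier means, for both members, the height above the separated molecules; every barrier below is an electronic energy in the gas phase.

The ethyl member comes to a barrier of 11.8 kcal/mol at B3LYP/def2-SVP, the 4-fluorophenyl member to one of 11.4 kcal/mol; the gap, 0.4 kcal/mol, is too close to call.

The barriers at B3LYP-D3(BJ)/def2-SVP are 6.4 kcal/mol for the ethyl member and 4.5 kcal/mol for the 4-fluorophenyl member: the two lie 1.9 kcal/mol apart, and the 4-fluorophenyl member has the lower barrier.

Between B3LYP/def2-SVP and B3LYP-D3(BJ)/def2-SVP the two barriers move by -5.4 kcal/mol (the ethyl member) and -6.9 kcal/mol (the 4-fluorophenyl member); with its sign, as the 4-fluorophenyl member's barrier less the ethyl member's, the gap reads -0.4 kcal/mol and then -1.9 kcal/mol: a move of 1.5 kcal/mol.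

Among 242 counted pairs that 245 reactions of the class form, barriers move by 5.9 kcal/mol in the median, gaps by 0.7 kcal/mol, each taken without its sign; in eight of ten pairs the gap moves by 2.1 kcal/mol at most; of the 137 pairs whose gap is called at B3LYP/def2-SVP, the order at B3LYP-D3(BJ)/def2-SVP is the same in 104, the reverse in 15 and too close to call in 18; the class's count takes in this pair too.

Turning to a further pair of the class, carry the gap over from B3LYP/def2-SVP to B3LYP-D3(BJ)/def2-SVP unchanged and allow 2.1 kcal/mol, which covers eight cases of ten; the barriers themselves move at least twice as far: 5.9 kcal/mol in the median against 0.7 kcal/mol; the 2.1 kcal/mol comes from the spread of the gaps' moves and says nothing of the error of either level.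

Here the gap moves by 1.5 kcal/mol, which is within the allowance of 2.1 kcal/mol; too close to call at B3LYP/def2-SVP, the pair's order is called at B3LYP-D3(BJ)/def2-SVP: the 4-fluorophenyl member has the lower barrier.

How often such an estimate holds was counted on some computed cases of the class; for further cases it may hold less often.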